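Which bonds have to be made, and which altered, in `C/[N:1]=[N+:6](\C)[N-:4]C(=O)C(F)(F)F.COC(=O)C[C:7]#[CH:2]>>COC(=O)C[C:7]1=[CH:2][N:4](C(=O)C(F)(F)F)[N:6](C)[N:1]1C`? N1-C7 and N4-C2 are the two new bonds, and no bond breaks outright. N1-N6, drawn double on the left, drops to a single bond. C7-C2, drawn triple on the left, stands as a double bond on the right. The atoms N1, N6, N4, C2 and C7 end up in a five-membered ring, with the trifluoroacetyl group on N4, a methyl group on each of N1 and N6, and the side chain with the ester group on C7. As drawn, from left to right, this step is a 1,3-dipolar cycloaddition of an azimine to an alkyne.

What has to be known before a barrier for this step means anything? The level that stands behind it. The saddle point and the minima on both sides were optimised at B3LYP-D3(BJ)/def2-SVP, and every other level here is a single-point energy on those structures. Two questions stay open. How high is the barrier at the geometry's own level? And how far does the number differ at each of the others? What follows is electronic energy at B3LYP-D3(BJ)/def2-SVP in the gas phase wherever nothing else is named, with each barrier counted from the separated molecules.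

The differences come first, and the opening question concerns the level whose name departs from the geometry's own in its basis set alone. In the calculation, set against B3LYP-D3(BJ)/def2-SVP, B3LYP-D3(BJ)/def2-TZVP//B3LYP-D3(BJ)/def2-SVP raises the barrier, counted from the separated molecules, by 7.8 kcal/mol, both in electronic energy in the gas phase. Next stands a level that shares its basis set with the geometry's own, and here set against B3LYP-D3(BJ)/def2-SVP, ωB97X-D/def2-SVP//B3LYP-D3(BJ)/def2-SVP raises the barrier, counted from the separated molecules, by 4.2 kcal/mol, both in electronic energy in the gas phase. Two levels remain, with one further functional and two basis sets. For the first of them, set against B3LYP-D3(BJ)/def2-SVP, M06-2X/6-31G(d)//B3LYP-D3(BJ)/def2-SVP raises the barrier, counted from the separated molecules, by 2.9 kcal/mol, both in electronic energy in the gas phase. For the second, set against B3LYP-D3(BJ)/def2-SVP, M06-2X/6-311+G(d,p)//B3LYP-D3(BJ)/def2-SVP raises the barrier, counted from the separated molecules, by 6.5 kcal/mol, both in electronic energy in the gas phase.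

Differences alone leave the sceptic asking for the barriers themselves. The calculation starts from a barrier in electronic energy above the separated molecules at B3LYP-D3(BJ)/def2-SVP in the gas phase that comes to 3.4 kcal/mol. In the same order of levels, the first single-point energy yields a barrier in electronic energy above the separated molecules at B3LYP-D3(BJ)/def2-TZVP//B3LYP-D3(BJ)/def2-SVP in the gas phase that comes to 11.2 kcal/mol. The next one yields a barrier in electronic energy above the separated molecules at ωB97X-D/def2-SVP//B3LYP-D3(BJ)/def2-SVP in the gas phase that comes to 7.7 kcal/mol. Then comes a barrier in electronic energy above the separated molecules at M06-2X/6-31G(d)//B3LYP-D3(BJ)/def2-SVP in the gas phase that comes to 6.3 kcal/mol. The sequence closes with a barrier in electronic energy above the separated molecules at M06-2X/6-311+G(d,p)//B3LYP-D3(BJ)/def2-SVP in the gas phase that comes to 10.0 kcal/mol.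

What remains to be known is the energy between the two ends of the step, level by level. The calculation opens with a reaction energy of -64.8 kcal/mol in electronic energy between the separate, relaxed molecules of the two sides at B3LYP-D3(BJ)/def2-SVP in the gas phase. Next comes a reaction energy of -54.9 kcal/mol in electronic energy between the separate, relaxed molecules of the two sides at B3LYP-D3(BJ)/def2-TZVP//B3LYP-D3(BJ)/def2-SVP in the gas phase. Then comes a reaction energy of -70.0 kcal/mol in electronic energy between the separate, relaxed molecules of the two sides at ωB97X-D/def2-SVP//B3LYP-D3(BJ)/def2-SVP in the gas phase. After that stands a reaction energy of -66.4 kcal/mol in electronic energy between the separate, relaxed molecules of the two sides at M06-2X/6-31G(d)//B3LYP-D3(BJ)/def2-SVP in the gas phase. The last of them is a reaction energy of -60.8 kcal/mol in electronic energy between the separate, relaxed molecules of the two sides at M06-2X/6-311+G(d,p)//B3LYP-D3(BJ)/def2-SVP in the gas phase.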